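How do I read this step from its structures, and what becomes of its barrier?

Let us begin with what the drawing puts on and next to the reacting atoms: `C[CH:4]=[C:3]=O.COC[CH:9]=[O:6]>>COC[C@H:9]1[C@H:4](C)[C:3](=O)[O:6]1`. The step drawn here, read from left to right, is a [2+2] cycloaddition of a ketene with a carbonyl compound to a beta-lactone.

Take the left-hand molecule, `C[CH:4]=[C:3]=O`, which is methylketene. Its C3 is the middle carbon of a chain of two double bonds: one runs to C4, the other to an oxygen that carries no label. C3 bears no hydrogen and no further group. C4, at the other end of its double bond, bears one hydrogen and one methyl group.

The other molecule, `COC[CH:9]=[O:6]`, is methoxyacetaldehyde. Its C9 is an aldehyde carbon: it bears one hydrogen, a double bond to O6, and a methylene group, and that methylene group carries a methoxy group. The ether oxygen stands two bonds away from C9, and none of its bonds changes. O6 bears nothing beyond its double bond to C9.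

Four atoms take part: C3 and C4 from the ketene, C9 and O6 from the aldehyde. Two bonds form, and each joins one molecule to the other. C4-C9 is a new carbon-carbon bond, between the methyl-bearing carbon of the ketene and the aldehyde carbon. C3-O6 is a new carbon-oxygen bond, between the middle carbon of the ketene and the aldehyde oxygen. C4-C3 drops to a single bond, and C9-O6 drops to a single bond. Nothing leaves and nothing is added: every atom of both molecules stands in the product.

The product, `COC[C@@H:9]1[O:6][C:3](=O)[C@H:4]1C`, holds a new four-membered ring of three carbons and one oxygen. On that ring, C3 bears the carbonyl oxygen, C4 the methyl group and a hydrogen, C9 a hydrogen and the methoxymethyl side chain. C4 and C9 are drawn as stereocentres, each with a defined configuration.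

B3LYP-D3(BJ)/def2-SVP for energies, geometries and harmonic frequencies alike, ideal gases at 298.15 K and 1 atm each; in this class two molecules meet at the saddle point, and barriers count from the separated molecules. From electronic to Gibbs free energy a barrier adds three changes: zero-point energy, thermal enthalpy, and entropy times minus the temperature. A correction of +13.7 kcal/mol leads from 18.1 kcal/mol in electronic energy to 31.8 kcal/mol in free energy. The entropy term alone comes to +12.8 kcal/mol: at the saddle point two molecules move as one unit, and free motion has turned into vibration. Four in five of 380 counted reactions of the class show a correction from +13.6 kcal/mol to +15.1 kcal/mol, median +14.2 kcal/mol; here it lies inside that range. For a further reaction of the class: its electronic barrier plus 14.2 kcal/mol, margin 0.9 kcal/mol: enough in at least four of five counted reactions. Here: 18.1 kcal/mol plus 14.2 kcal/mol makes 32.3 kcal/mol, against 31.8 kcal/mol computed: 0.5 kcal/mol apart, inside the margin.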